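The drawing, `Clc1ccc([N:1]=[N+:5]=[N-:9])cc1.C/[CH:7]=[CH:2]\C=O>>C[C@H:7]1[N:1](c2ccc(Cl)cc2)[N:5]=[N:9][C@H:2]1C=O`, puts a chlorophenyl ring on N1, with the chlorine para to N1, and N5 and N9 complete the azide chain. On the other partner, C7 carries a methyl group and C2 a formyl group, and these two groups stand cis across the double bond C7-C2. As drawn, from left to right, this step is a 1,3-dipolar cycloaddition of an azide to an alkene. The new bonds are N1-C7 and N9-C2: N1, with its aryl ring, joins the carbon that bears the methyl group, and N9 joins the carbon that bears the formyl group. C7-C2 drops to a single bond, and so does N1-N5. At the transition state the reacting atoms form a ring of five atoms, and the shape is s-cis, with the oxygen of the carbonyl group on the same side of its bond to C2 as C7-C2.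

One saddle point joins these two ends of the path. How high is it? What number stands for its height as the kind of energy changes, and from which zero is it counted?

As a convention, energies are given in electronic energy at ωB97M-V/def2-TZVP//B3LYP-D3(BJ)/def2-SVP in the gas phase and a barrier is counted from the separated molecules, unless something else is named. The calculation assigns this saddle point a 16.5 kcal/mol barrier at ωB97M-V/def2-TZVP//B3LYP-D3(BJ)/def2-SVP in the gas phase, in electronic energy, above the separated molecules. Zero-point energy is the vibrational energy that a molecule retains in its lowest vibrational state. With that term included, the saddle point has a 17.6 kcal/mol barrier at ωB97M-V/def2-TZVP//B3LYP-D3(BJ)/def2-SVP in the gas phase, in electronic energy with zero-point energy, above the separated molecules. Enthalpy brings a 17.0 kcal/mol barrier at ωB97M-V/def2-TZVP//B3LYP-D3(BJ)/def2-SVP in the gas phase, in enthalpy, above the separated molecules. The harmonic free energy comes next, with a 30.3 kcal/mol barrier at ωB97M-V/def2-TZVP//B3LYP-D3(BJ)/def2-SVP in the gas phase, in free energy (harmonic, 1 atm), above the separated molecules. The treatment of low modes is the next thing to vary, and here the calculation has a 31.4 kcal/mol barrier at ωB97M-V/def2-TZVP//B3LYP-D3(BJ)/def2-SVP in the gas phase, in free energy (low modes after Grimme, 1 atm), above the separated molecules. In the other standard state, the harmonic treatment comes to a 28.4 kcal/mol barrier at ωB97M-V/def2-TZVP//B3LYP-D3(BJ)/def2-SVP in the gas phase, in free energy (harmonic, 1 M), above the separated molecules, and the treatment of low modes comes to a 29.5 kcal/mol barrier at ωB97M-V/def2-TZVP//B3LYP-D3(BJ)/def2-SVP in the gas phase, in free energy (low modes after Grimme, 1 M), above the separated molecules.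

Each of these values starts from the separated molecules. The two partners also form a complex, and that minimum is a starting point of its own. Counted from this complex, the saddle point has a 22.6 kcal/mol barrier at ωB97M-V/def2-TZVP//B3LYP-D3(BJ)/def2-SVP in the gas phase, in electronic energy, above the complex of the two partners. The free-energy count from the same complex is a 25.2 kcal/mol barrier at ωB97M-V/def2-TZVP//B3LYP-D3(BJ)/def2-SVP in the gas phase, in free energy (harmonic, 1 M), above the complex of the two partners. How far apart do the two zeros lie? Counted from the complex of the two partners the barrier in electronic energy at B3LYP-D3(BJ)/def2-SVP in the gas phase is 7.8 kcal/mol higher than counted from the separated molecules. Keep basis-set superposition in mind: with a double-zeta basis, partners that sit close use each other's basis functions, so the complex and the saddle point both come out a few kcal/mol too low relative to the separated molecules.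

The path ends at `C[C@@H]1[C@H](C=O)N=NN1c1ccc(Cl)cc1`. The step has a -21.7 kcal/mol reaction energy at ωB97M-V/def2-TZVP//B3LYP-D3(BJ)/def2-SVP in the gas phase, in electronic energy, between the minima at the two ends of the path. The same step has a -15.1 kcal/mol reaction energy at B3LYP-D3(BJ)/def2-SVP in the gas phase, in electronic energy, between the minima at the two ends of the path.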